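Notes on this one, groups first. In `Cl/[CH:1]=[CH:3]/[CH:9]=[CH2:8].Clc1ccccc1[CH:2]=[O:7]>>Clc1ccccc1[C@H:2]1[C@H:1](Cl)[CH:3]=[CH:9][CH2:8][O:7]1`, the chlorine sits on C1, one end of the diene chain C1, C3, C9, C8, and the other end, C8, is a bare methylene. On the second partner the carbonyl carbon C2 carries the aryl ring with its ortho chlorine, and O7 is the carbonyl oxygen. So a chlorine-bearing carbon has to bond to the aryl-bearing carbon.

As drawn, from left to right, this step is a hetero-Diels-Alder reaction of a diene with a heterodienophile.

C1-C2 and C8-O7 are the new bonds, and they close a ring of six atoms. C3-C9 rises to a double bond, while C1-C3, C9-C8 and C2-O7 each drop to a single bond.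

From these structures one would expect a reluctant step. An aldehyde should be a poor dienophile without a strongly withdrawing substituent or a catalyst. The forecaster reasoned that the ortho chlorine would give only weak activation. It judged the chlorine on C1 to be weakly withdrawing, and it expected that chlorine to meet the aryl group at the forming C1-C2 bond. For two unactivated partners without a catalyst, one would expect a barrier above that of an ordinary all-carbon cycloaddition. The forecaster argued that the new carbon-oxygen single bond would only partly repay the lost carbon-oxygen pi bond. It expected further cost from the lost conjugation of the carbonyl with the aryl ring and from the vicinal aryl and chlorine groups. The step should then be downhill, and less so than a carbocyclic cycloaddition would be.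

Now the convention for energies: unless something else is named, barriers are counted from the separated molecules and given in electronic energy, in the gas phase, at ωB97M-V/def2-TZVP//B3LYP-D3(BJ)/def2-SVP. This step's numbers are for its exo transition state, which lies above the endo one. The saddle point comes out with a 27.2 kcal/mol barrier in electronic energy above the separated molecules at ωB97M-V/def2-TZVP//B3LYP-D3(BJ)/def2-SVP in the gas phase. The blind forecast of 27.0 kcal/mol for the barrier in electronic energy above the separated molecules at ωB97M-V/def2-TZVP//B3LYP-D3(BJ)/def2-SVP in the gas phase came out 0.2 kcal/mol too low, which counts as a hit.

The same saddle point also has a 31.0 kcal/mol barrier in electronic energy above the complex of the two partners at ωB97M-V/def2-TZVP//B3LYP-D3(BJ)/def2-SVP in the gas phase. Counted from the complex of the two partners the barrier in electronic energy at B3LYP-D3(BJ)/def2-SVP in the gas phase is 6.1 kcal/mol higher than counted from the separated molecules. The depth of the complex is no sharp number here: in a double-zeta basis close partners borrow each other's basis functions, and that lowers both the complex and the transition state by a few kcal/mol against the separated molecules.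

Next I keep the structures and change the method. One set of structures, the saddle point and the minima on both sides as optimised at B3LYP-D3(BJ)/def2-SVP, gives a barrier in electronic energy above the separated molecules in the gas phase of 21.1 kcal/mol at B3LYP-D3(BJ)/def2-SVP, 26.2 kcal/mol at ωB97X-D/def2-SVP, 30.0 kcal/mol at ωB97X-D/def2-TZVP and 27.2 kcal/mol at ωB97M-V/def2-TZVP. Two shifts are worth writing down against the geometry's own level. Going from B3LYP-D3(BJ)/def2-SVP to ωB97X-D/def2-SVP//B3LYP-D3(BJ)/def2-SVP, in electronic energy in the gas phase, raises the barrier, counted from the separated molecules, by 5.1 kcal/mol. Likewise, going from B3LYP-D3(BJ)/def2-SVP to ωB97X-D/def2-TZVP//B3LYP-D3(BJ)/def2-SVP, in electronic energy in the gas phase, raises the barrier, counted from the separated molecules, by 8.9 kcal/mol.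

Last, where the step leads. The path has a -16.8 kcal/mol reaction energy in electronic energy between the minima at the two ends of the path at B3LYP-D3(BJ)/def2-SVP in the gas phase. It also has a -21.7 kcal/mol reaction energy in electronic energy between the minima at the two ends of the path at ωB97M-V/def2-TZVP//B3LYP-D3(BJ)/def2-SVP in the gas phase. The step has a -25.5 kcal/mol reaction energy in electronic energy between the separate, relaxed molecules of the two sides at ωB97M-V/def2-TZVP//B3LYP-D3(BJ)/def2-SVP in the gas phase. The blind forecast of -20.0 kcal/mol for the reaction energy in electronic energy between the separate, relaxed molecules of the two sides at ωB97M-V/def2-TZVP//B3LYP-D3(BJ)/def2-SVP in the gas phase came out 5.5 kcal/mol too high.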